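In the reaction `CCC(=O)[N-:4][N+:9](C)=[CH2:7].N#CC[C:6]#[CH:8]>>CCC(=O)[N:4]1[N:9](C)[CH2:7][C:6](CC#N)=[CH:8]1` the alkyne carbon C6 bears a cyanomethyl group: a methylene carbon stands between C6 and the cyano group. The 3-furyl member uses the alkyne `[CH:8]#[C:6]c1ccoc1` in its place, with a ring carbon of the furan bonded directly to C6. The partner `[CH2:7]=[N+:9](C)[N-:4]C(=O)CC` is common to both members, with a formal negative charge on the acylated N4 and a formal positive charge on N9, which is double-bonded to the methylene carbon C7. The varied group therefore sits on a reacting atom: C7-C6 forms at C6, and N4-C8 forms at the terminal alkyne carbon C8. Each product holds a five-membered ring.

From the structures one would expect the 3-furyl ring to conjugate directly with the triple bond. The forecaster reasoned that this conjugation should narrow both frontier orbital gaps. It also reasoned that the ring could delocalize charge or radical character developing at C6. The methylene of the cyanomethyl group should block any such conjugation, and the forecaster judged the inductive pull of the cyano group to be the weaker activation. The forecaster expected the 3-furyl member to have the lower barrier by a gap that it estimated.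

Unless the sentence names something else, read every energy as electronic energy at ωB97M-V/def2-TZVP on geometries from B3LYP-D3(BJ)/def2-SVP in the gas phase and every barrier as measured from the separated molecules. As to the order of the two barriers, the blind forecast that the 3-furyl member would have the lower barrier does not hold: the barrier in electronic energy above the separated molecules at ωB97M-V/def2-TZVP//B3LYP-D3(BJ)/def2-SVP in the gas phase for the 3-furyl member, 14.3 kcal/mol, is higher than that for the cyanomethyl member, 11.8 kcal/mol. For the size of the difference, the blind forecast of 2.5 kcal/mol for the gap by which the 3-furyl member would lie below the other, both barriers taken in electronic energy above the separated molecules at ωB97M-V/def2-TZVP//B3LYP-D3(BJ)/def2-SVP in the gas phase, came out 5.0 kcal/mol too large. In the calculation, the barrier in electronic energy above the separated molecules at ωB97M-V/def2-TZVP//B3LYP-D3(BJ)/def2-SVP in the gas phase of the 3-furyl member lies 2.5 kcal/mol above that of the cyanomethyl member.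

Each member has its own transition state to inspect. The bond orders are of Wiberg's kind, in the IAO basis and the charges are IAO charges, at B3LYP-D3(BJ)/def2-SVP. The transition state is early in both members. The distance to ask about at the changed atom is C7-C6, and the charges on the four atoms of the new bonds belong beside it. The two members are about the same in the C7-C6 distance, the charge on C7, the charge on N4, the charge on C6 and the charge on C8, all at the transition state. The other new bond is N4-C8, at the end of the alkyne away from the varied group. The optimised structures have an N4-C8 distance of 2.23 Å at the transition state of the cyanomethyl member and an N4-C8 distance of 2.20 Å at the transition state of the 3-furyl member. Within each member the two new bonds can be compared directly: C7-C6 and N4-C8 are about equally far along at the transition state of the cyanomethyl member, and N4-C8 and C7-C6 are about equally far along at the transition state of the 3-furyl member.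

The step ends at the ring `CCC(=O)N1C=C(CC#N)CN1C` or `CCC(=O)N1C=C(c2ccoc2)CN1C`, and the reaction energy in electronic energy between the separate, relaxed molecules of the two sides at ωB97M-V/def2-TZVP//B3LYP-D3(BJ)/def2-SVP in the gas phase for the cyanomethyl member, -66.6 kcal/mol, is lower than that for the 3-furyl member, -64.6 kcal/mol. Repeated with the energies of the geometry optimisation itself, the barrier in electronic energy above the separated molecules at B3LYP-D3(BJ)/def2-SVP in the gas phase for the cyanomethyl member, 6.8 kcal/mol, is lower than that for the 3-furyl member, 9.6 kcal/mol.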